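`C[C:5](=[O:8])[C:9](C#N)=[C:1](C)[CH3:7]`

You have H7-O8 to make and H7-C7 to break in this reaction: `C[C:5](=[O:8])[C:9](C#N)=[C:1](C)[CH3:7]>>C/[C:5]([OH:8])=[C:9](\C#N)[C:1](C)=[CH2:7]`. The step drawn here, read from left to right, is a [1,5] sigmatropic shift of hydrogen from a methyl group, cis to the carbonyl group, to the oxygen of an enone or enal, giving a dienol. What is the reactant? It is a ketone: C5 carries a methyl group and the carbonyl oxygen O8, and its other neighbour is C9. C9 bears the cyano group and is joined by a double bond to C1, and C1 carries two methyl groups. Which of them gives up hydrogen? It is C7, which holds H7. What is new in the product? O8 now bears the former H7 as a hydroxyl group, C5-O8 drops to a single bond, C9-C5 rises to a double bond, C1-C9 drops to a single bond, and C7-C1 rises to a double bond, leaving C7 a methylene end. Both barriers are electronic energies in the gas phase, counted from the reactant at its lowest located minimum, on geometries from B3LYP-D3(BJ)/def2-SVP. The barrier of this step: 28.6 kcal/mol at M06-2X/def2-TZVP; 28.8 kcal/mol at ωB97M-V/def2-TZVP; the move, +0.2 kcal/mol. Computed alike, 225 steps of its class show a median move of +0.5 kcal/mol; the middle eight tenths reach from +0.2 kcal/mol to +0.8 kcal/mol: this step lies at the lower edge of that span. What carries over to a next step computed alike is the barrier at M06-2X/def2-TZVP plus the class's median, with an allowance of 0.3 kcal/mol, as an estimate of the barrier at ωB97M-V/def2-TZVP: eight of ten or more of the steps counted came within the allowance. With no median added, this step's two barriers, 28.6 kcal/mol and 28.8 kcal/mol, are 0.2 kcal/mol apart; counting the median in, the sum is 29.1 kcal/mol, the distance 0.3 kcal/mol: within the allowance; for this one step adding the median widens the miss. This step is one of the 225 steps counted.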